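`COC(=O)O[C:5]1=[CH:1][C@H:8](C)[S:4](=O)(=O)[CH2:6]1>>COC(=O)O[C:5](/[CH:1]=[CH:8]/C)=[CH2:6].O=[S:4]=O`

`C[Si](C)(C)O[C:5]1=[CH:1][C@@H:8](C)[S:4](=O)(=O)[CH2:6]1>>C[Si](C)(C)O[C:5](/[CH:1]=[CH:8]/C)=[CH2:6].O=[S:4]=O`

The two reactions drawn here belong to one class: read from left to right, each is a cheletropic loss of sulfur dioxide from a 3-sulfolene to a diene.

The single change between the two structures is the group on C5: a methoxycarbonyloxy group in the methoxycarbonyloxy member, a trimethylsiloxy group in the trimethylsiloxy member. In both, an oxygen atom of the group is bonded to C5. Each molecule has a five-membered ring made of S4, C6, C5, C1 and C8. S4 carries two oxygens and is bonded to C6, a ring methylene, and to C8, which bears a methyl group. C1 and C5 are joined by the ring's carbon-carbon double bond. In both reactions two bonds break, C8-S4 and C6-S4, and S4 leaves the ring with its two oxygens. No bond forms between atoms that were apart. In the carbon chain left behind, C8-C1 rises to a double bond, C5-C6 rises to a double bond and C1-C5 drops to a single bond. C5 itself has no bond made or broken as drawn. It stands next to C6, which loses its bond to S4, and two bonds from C8, which loses the other. The products are sulfur dioxide and an open-chain diene, with a terminal methylene at C6 and the changed group still on C5.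

At 1.0 kcal/mol or less a gap counts as too close to call; either member's barrier starts from the reactant at its lowest located minimum; the geometries come from B3LYP-D3(BJ)/def2-SVP for both levels; the kind of energy and the medium stay the same throughout: electronic energy, in the gas phase.

The methoxycarbonyloxy member's barrier stands at 30.2 kcal/mol and the trimethylsiloxy member's at 27.6 kcal/mol at M06-2X/def2-TZVP: the trimethylsiloxy member has the lower barrier, by 2.6 kcal/mol.

At ωB97M-V/def2-TZVP, the methoxycarbonyloxy member has a barrier of 31.9 kcal/mol and the trimethylsiloxy member one of 29.4 kcal/mol: the trimethylsiloxy member has the lower barrier, by 2.5 kcal/mol.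

The methoxycarbonyloxy member's barrier moves by +1.7 kcal/mol from M06-2X/def2-TZVP to ωB97M-V/def2-TZVP, the trimethylsiloxy member's by +1.8 kcal/mol; taken as the trimethylsiloxy member's barrier less the methoxycarbonyloxy member's, the gap is -2.6 kcal/mol at M06-2X/def2-TZVP and -2.5 kcal/mol at ωB97M-V/def2-TZVP, a move of 0.1 kcal/mol.

With 438 pairs of 294 reactions of this class counted, the sizes of the moves have these medians: 2.1 kcal/mol for a barrier, 0.2 kcal/mol for a gap; for eight of ten gaps the move is 0.4 kcal/mol or less; among the 280 pairs with a called gap at M06-2X/def2-TZVP the order is the same at ωB97M-V/def2-TZVP for 267, the other way round for none and too close to call for 13; the count takes in this pair too.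

Should a further pair of this class come up, the gap at ωB97M-V/def2-TZVP is estimated as the gap at M06-2X/def2-TZVP, plus or minus 0.4 kcal/mol in eight cases of ten; a barrier by itself moves by 2.1 kcal/mol in the median, at least twice as far as a gap (0.2 kcal/mol); what is counted is what the change of level does to a pair's gap, not the error of either level.

This pair's own move of the gap, 0.1 kcal/mol, lies within the 0.4 kcal/mol that covers eight cases of ten; the trimethylsiloxy member has the lower barrier at M06-2X/def2-TZVP and at ωB97M-V/def2-TZVP alike: the order holds.

How often such an estimate holds was counted on some computed cases of the class; for further cases it may hold less often.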